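Study notes, one step. Reaction as drawn: `CCOC(=O)[C:5]#[N+:2][O-:9].CO[C:4]#[CH:7]>>CCOC(=O)[c:5]1[n:2][o:9][c:4](OC)[cH:7]1`. C5 carries the ethyl ester group and sits next to N2, which bears O9. On the other partner, C4 carries the methoxy group and C7 carries a single hydrogen. The step drawn here, read from left to right, is a 1,3-dipolar cycloaddition of a nitrile oxide to an alkyne. C5-C7 and O9-C4 are the two bonds that form. The product has a five-membered ring holding O9, N2, C5, C7 and C4.

The forecaster reasoned that the ester group would lower the empty orbital of the nitrile oxide and that the methoxy group would raise the filled orbital of the alkyne. It expected this push-pull match to bring the barrier below that of an unsubstituted pair. For the reaction energy it reasoned that two weak pi bonds would become two strong sigma bonds. It expected the new ring and the relief of the dipole to add stabilisation on top. It judged that the methoxy and ester groups would change this only slightly.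

Convention for these notes: what follows is electronic energy at ωB97M-V/def2-TZVP on geometries from B3LYP-D3(BJ)/def2-SVP in the gas phase, with each barrier counted from the separated molecules, wherever nothing else is named. First question: how high is the saddle point above the two free partners? The calculation arrives at a barrier of 11.3 kcal/mol at ωB97M-V/def2-TZVP//B3LYP-D3(BJ)/def2-SVP in the gas phase, in electronic energy, above the separated molecules. On that climb, the blind forecast of 9.0 kcal/mol for the barrier in electronic energy above the separated molecules at ωB97M-V/def2-TZVP//B3LYP-D3(BJ)/def2-SVP in the gas phase turned out 2.3 kcal/mol too low.

Next, the starting point of the count. The reactant end of the path is a minimum of its own, the complex of the two partners. Measured from it, the calculation has a barrier of 15.4 kcal/mol at ωB97M-V/def2-TZVP//B3LYP-D3(BJ)/def2-SVP in the gas phase, in electronic energy, above the complex of the two partners. How far apart do the two zeros lie on the level that made the geometries? Counted from the complex of the two partners the barrier in electronic energy at B3LYP-D3(BJ)/def2-SVP in the gas phase is 6.3 kcal/mol higher than counted from the separated molecules. One caution: in a basis of this size each partner borrows the other's basis functions once the two are close, which lowers the complex and the transition state by a few kcal/mol against the separated molecules (basis-set superposition).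

Now keep the structures and swap the method. One set of structures, the saddle point and the minima on both sides as optimised at B3LYP-D3(BJ)/def2-SVP, gives a barrier in electronic energy above the separated molecules in the gas phase of 4.3 kcal/mol at B3LYP-D3(BJ)/def2-SVP, 2.5 kcal/mol at B3LYP-D3(BJ)/6-31G(d), 7.6 kcal/mol at PBE0-D3(BJ)/def2-TZVP and 11.3 kcal/mol at ωB97M-V/def2-TZVP. First shift to note: with B3LYP-D3(BJ)/def2-SVP as the reference, B3LYP-D3(BJ)/6-31G(d)//B3LYP-D3(BJ)/def2-SVP gives a barrier, counted from the separated molecules, that is 1.8 kcal/mol lower, in electronic energy in the gas phase. Second shift: with B3LYP-D3(BJ)/def2-SVP as the reference, PBE0-D3(BJ)/def2-TZVP//B3LYP-D3(BJ)/def2-SVP gives a barrier, counted from the separated molecules, that is 3.3 kcal/mol higher, in electronic energy in the gas phase.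

Where does the step lead? The path has a -93.0 kcal/mol reaction energy at ωB97M-V/def2-TZVP//B3LYP-D3(BJ)/def2-SVP in the gas phase, in electronic energy, between the minima at the two ends of the path. The same minima give a -85.9 kcal/mol reaction energy at B3LYP-D3(BJ)/def2-SVP in the gas phase, in electronic energy, between the minima at the two ends of the path. The two sides also show a -98.1 kcal/mol reaction energy at ωB97M-V/def2-TZVP//B3LYP-D3(BJ)/def2-SVP in the gas phase, in electronic energy, between the separate, relaxed molecules of the two sides. The blind forecast of -75.0 kcal/mol for the reaction energy in electronic energy between the separate, relaxed molecules of the two sides at ωB97M-V/def2-TZVP//B3LYP-D3(BJ)/def2-SVP in the gas phase turned out 23.1 kcal/mol too high.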